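Let us put the step on the board: `CC(C)(C)C[C:8](C)=[O+:9][BH3-:7]>>CC(C)(C)C[C@H:8](C)[O:9][BH2:7]`.

H7-C8 forms and B7-H7 breaks, which passes H7 from boron to carbon. C8-O9 is drawn double on the left and drops to a single bond on the right. On the left, O9 carries a formal plus charge and B7 a formal minus charge; the drawing on the right shows no formal charges. C8 starts out bonded to O9, a methyl group and a methylene that bears a tert-butyl group, and on the right H7 joins these three, with C8 drawn as a stereocentre. As drawn, from left to right, this step is a hydride shift from boron to carbon in the Lewis adduct of a borane and a carbonyl compound.

We work with one set of geometries: the saddle point and the minima on both sides are optimised at B3LYP-D3(BJ)/def2-SVP, and every other level here is a single point on those geometries. Two questions stand open. How high is the barrier for the passage of H7 from B7 to C8? And how far does that number differ from level to level?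

What follows is electronic energy at B3LYP-D3(BJ)/def2-SVP in the gas phase wherever nothing else is named, with each barrier counted from the reactant at its lowest located minimum. For this hydrogen passage, the calculation finds a 17.1 kcal/mol barrier in electronic energy above the reactant at its lowest located minimum at B3LYP-D3(BJ)/def2-SVP in the gas phase. Now we keep the name of the functional and swap the basis set, which brings us to a 16.5 kcal/mol barrier in electronic energy above the reactant at its lowest located minimum at B3LYP-D3(BJ)/6-31G(d)//B3LYP-D3(BJ)/def2-SVP in the gas phase. Next we swap functional and basis set at once, and the structures on the board then carry a 15.8 kcal/mol barrier in electronic energy above the reactant at its lowest located minimum at ωB97X-D/6-311+G(d,p)//B3LYP-D3(BJ)/def2-SVP in the gas phase.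

What about the two ends of the path, each taken as its own relaxed molecule? Between the adduct and the boron-bound alkoxide we write down a -30.3 kcal/mol reaction energy in electronic energy between the separate, relaxed molecules of the two sides at B3LYP-D3(BJ)/def2-SVP in the gas phase. The second entry on the board is a -30.1 kcal/mol reaction energy in electronic energy between the separate, relaxed molecules of the two sides at B3LYP-D3(BJ)/6-31G(d)//B3LYP-D3(BJ)/def2-SVP in the gas phase. The third entry is a -31.2 kcal/mol reaction energy in electronic energy between the separate, relaxed molecules of the two sides at ωB97X-D/6-311+G(d,p)//B3LYP-D3(BJ)/def2-SVP in the gas phase.

Now we set each single-point barrier beside the one from the geometry's own level, in the order we have just used. In electronic energy in the gas phase, the change from B3LYP-D3(BJ)/def2-SVP to B3LYP-D3(BJ)/6-31G(d)//B3LYP-D3(BJ)/def2-SVP moves the barrier, counted from the reactant at its lowest located minimum, by 0.6 kcal/mol, which counts as about the same. We close the column on the board with the other single point: in electronic energy in the gas phase, the change from B3LYP-D3(BJ)/def2-SVP to ωB97X-D/6-311+G(d,p)//B3LYP-D3(BJ)/def2-SVP lowers the barrier, counted from the reactant at its lowest located minimum, by 1.3 kcal/mol.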